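What changes when this fluorinated diene meets this aldehyde, and how high is the barrier of that step?

Start with what sits on or next to the reacting atoms in `F[C:1]([CH:3]=[CH2:6])=[CH2:4].C1CC1[CH:7]=[O:2]>>F[C:1]1=[CH:3][CH2:6][O:2][C@H:7](C2CC2)[CH2:4]1`. The diene `[CH2:6]=[CH:3][C:1](=[CH2:4])F` is a chain of four carbons, with double bonds C4-C1 and C3-C6 joined through C1-C3. Fluorine sits on C1, an inner carbon, right beside the methylene end C4. The other inner carbon, C3, bears one hydrogen and stands beside the methylene end C6. The aldehyde `[O:2]=[CH:7]C1CC1` has its carbon C7 double-bonded to O2, and C7 also carries one hydrogen and a cyclopropyl group.

The step drawn here, read from left to right, is a hetero-Diels-Alder reaction of a diene with a heterodienophile.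

Two bonds form: C4-C7 joins the methylene end beside the fluorine-bearing carbon to the aldehyde carbon, and C6-O2 joins the other methylene end to the aldehyde oxygen. C4-C1, C3-C6 and C7-O2 each drop to a single bond, and C1-C3 rises to a double bond. The product `F[C:1]1=[CH:3][CH2:6][O:2][C@H:7](C2CC2)[CH2:4]1` has a new six-membered ring of five carbons and one oxygen, with fluorine on the alkene carbon C1. C7, now a stereocentre, bears its cyclopropyl group and hydrogen beside O2 and C4.

One level throughout, B3LYP-D3(BJ)/def2-SVP, geometries and harmonic frequencies included; 298.15 K, ideal gases at 1 atm each; in this class two molecules meet at the saddle point; each barrier is taken from the separated molecules. Three terms lead from the electronic barrier to the free energy of activation: zero-point energy, thermal enthalpy, and minus the temperature times the entropy, each as a change. For this step the calculation gives 22.6 kcal/mol in electronic energy and 37.4 kcal/mol in free energy: its correction is +14.8 kcal/mol. At the saddle point the two partners travel and tumble as one body; the free motion that is lost shows in the entropy term, +14.0 kcal/mol by itself. In the 630 steps counted for this class the median correction is +15.1 kcal/mol, four in five from +14.2 kcal/mol to +15.9 kcal/mol; this step's correction lies inside that range. With 15.1 kcal/mol added, the electronic barrier met the barrier in free energy within 0.9 kcal/mol in at least four of five counted steps; the same serves for a further step of the class. 22.6 kcal/mol plus 15.1 kcal/mol makes 37.7 kcal/mol; computed: 37.4 kcal/mol; the gap, 0.3 kcal/mol, lies inside the margin.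

How often such an estimate holds was counted on some computed cases of the class; for further cases it may hold less often.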